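I start with the drawing: `C[Si](C)(C)C/[N:9]=[CH:8]/[CH:5]=[C:7](/C)[CH3:1]>>C[Si](C)(C)C[NH:9]/[CH:8]=[CH:5]\[C:7](C)=[CH2:1]`. N9 carries the trimethylsilylmethyl group and holds its double bond to C8. C7 carries two methyl groups. One of them is C1, the carbon that holds H1. C5 and C8 each carry one hydrogen. C1, C7, C5, C8 and N9 form one chain of five heavy atoms, with H1 on its C1 end. H1-N9 forms and H1-C1 breaks. C1-C7 rises to a double bond and C7-C5 drops to a single bond. C5-C8 rises to a double bond and C8-N9 drops to a single bond. As drawn, from left to right, this step is a [1,5] sigmatropic shift of hydrogen from a methyl group, cis to the imine carbon and facing the lone pair of nitrogen, to the nitrogen of a 1-azadiene, giving a dienamine.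

What would one expect from these structures alone? The forecaster pictured H1 handed from C1 to N9 in one cyclic motion with no intermediate. It reasoned that the two bonds would change in concert. The forecaster thought that exchanging the imine for an enamine would cost energy. It expected a second cost from the alkene that ends in a bare methylene. The step should then be endothermic, and the transition state should lie late. The forecaster reasoned that the nitrogen terminus would trim the barrier of the all-carbon case.

Now I walk the path myself. I fix my conventions before the numbers begin. What follows is electronic energy at B3LYP-D3(BJ)/def2-SVP in the gas phase wherever nothing else is named, with each barrier counted from the minimum at the reactant end of the path. Bond orders are Wiberg bond orders in the IAO basis. I keep my eye on H1, between C1 and N9: at 4% of the stretch of the path in which the bonds change the electronic energy at B3LYP-D3(BJ)/def2-SVP in the gas phase is 10.4 kcal/mol above the minimum at the reactant end of the path, with H1-N9 at 1.86 Å (bond order 0.07), H1-C1 at 1.10 Å (0.87).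

Where does the transition state lie? The transition state comes at 43% of the stretch of the path in which the bonds change.

How high does it stand? The calculation finds a 28.8 kcal/mol barrier in electronic energy above the minimum at the reactant end of the path at ωB97M-V/def2-TZVP//B3LYP-D3(BJ)/def2-SVP in the gas phase. Beside it stands a 25.4 kcal/mol barrier in electronic energy above the minimum at the reactant end of the path at B3LYP-D3(BJ)/def2-SVP in the gas phase. The blind forecast of 33.0 kcal/mol for the barrier in electronic energy above the minimum at the reactant end of the path at B3LYP-D3(BJ)/def2-SVP in the gas phase was 7.6 kcal/mol too high.

Now the position of the saddle point. The blind forecast that the transition state would be late does not hold: the two forming and breaking bonds have made 52% of their change in bond order at the transition state, on average: by that measure (under 40% early, over 60% late) it is central; where it lies on the way, in per cent of the stretch, is another measure.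

What of the path as a whole? The blind forecast that the path would run in one stage holds: the path runs in one stage.

How do H1-N9 and H1-C1 time their change? H1-N9 reaches half of its change at 43% of the stretch of the path in which the bonds change, and H1-C1 reaches half of its change at 41% of that stretch. The blind forecast that the two bonds would change together along the path is left without a verdict here.

Next I check H1-N9 and H1-C1 again: at 76% of the stretch of the path in which the bonds change the electronic energy at B3LYP-D3(BJ)/def2-SVP in the gas phase is 14.9 kcal/mol above the minimum at the reactant end of the path, with H1-N9 at 1.03 Å (bond order 0.79), H1-C1 at 1.80 Å (0.09). At 76% of that stretch the path is not yet at its end: the energy there lies 10.0 kcal/mol above the minimum at the product end of the path. The step carries a reaction energy of 4.9 kcal/mol in electronic energy between the minima at the two ends of the path at B3LYP-D3(BJ)/def2-SVP in the gas phase.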